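`Fc1c(F)c(F)c(/[CH:8]=[S+:7]/[O-:5])c(F)c1F.FC(F)(F)[C:6]#[CH:4]`

A benzene ring bearing five fluorine atoms sits on C8, which also carries one hydrogen and is drawn with a double bond to S7. S7 is bonded in turn to O5; S7 bears a formal positive charge and O5 a formal negative one. In the other partner, a trifluoromethyl group sits on C6, and C4, at the far end of the triple bond, carries a hydrogen. The reaction as drawn is `Fc1c(F)c(F)c(/[CH:8]=[S+:7]/[O-:5])c(F)c1F.FC(F)(F)[C:6]#[CH:4]>>Fc1c(F)c(F)c([C@H:8]2[S:7][O:5][C:6](C(F)(F)F)=[CH:4]2)c(F)c1F`.

The step drawn here, read from left to right, is a 1,3-dipolar cycloaddition of a sulfine (a thiocarbonyl oxide) to an alkyne.

Two bonds form: C8-C4 and O5-C6. Both new bonds end on the alkyne carbons, and their other ends, C8 and O5, are the outer atoms of the carbon-sulfur-oxygen chain. The drawing pairs O5 with the carbon bearing the trifluoromethyl group, and C8 with the carbon bearing hydrogen. C8-S7 drops to a single bond. C4-C6 is drawn triple on the left and double on the right. In the product as drawn, one sulfur, one oxygen and three carbons make a ring of five atoms. C8 ends up with four different neighbours: its hydrogen, the fluorinated ring, S7 and C4.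

Open are the distances across the two new bonds, the place of the transition state on the path, and its height. What follows is electronic energy at B3LYP-D3(BJ)/def2-SVP in the gas phase wherever nothing else is named, with each barrier counted from the complex of the two partners. By bond order is meant the Wiberg bond order in the IAO basis, by charge the IAO charge.

How far apart are C8 and C4, and O5 and C6, as the stretch of the path opens? 1% into the stretch of the path in which the bonds change, the electronic energy at B3LYP-D3(BJ)/def2-SVP in the gas phase stands at 6.7 kcal/mol above the complex of the two partners; C8-C4 is 2.68 Å long (bond order 0.05), O5-C6 is 2.51 Å long (0.06).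

Where does the transition state lie? The transition state lies at 41% of the stretch of the path in which the bonds change.

How far have the bond changes come there? Judged by how far the bond changes have come at the transition state, 31% on average (under 40% early, over 60% late), the transition state is early; the per cent of the stretch says where it lies on the way, which is another measure.

How high does the transition state stand? The calculation finds a barrier of 15.3 kcal/mol in electronic energy above the complex of the two partners at B3LYP-D3(BJ)/def2-SVP in the gas phase. Beside it stands a barrier of 22.0 kcal/mol in electronic energy above the complex of the two partners at ωB97M-V/def2-TZVP//B3LYP-D3(BJ)/def2-SVP in the gas phase.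

Along the path the bonds change in one stage.

What do C8-C4 and O5-C6 look like on the far side of the transition state? 74% into the stretch of the path in which the bonds change, the electronic energy at B3LYP-D3(BJ)/def2-SVP in the gas phase stands at 7.8 kcal/mol below the complex of the two partners; C8-C4 is 1.90 Å long (bond order 0.79), O5-C6 is 1.66 Å long (0.82). The point at 74% of that stretch is not the path's end: its energy stands 52.4 kcal/mol above the minimum at the product end of the path. The step as a whole comes with a -60.2 kcal/mol reaction energy in electronic energy between the minima at the two ends of the path at B3LYP-D3(BJ)/def2-SVP in the gas phase. Oxidised sulfur needs a larger basis than def2-SVP. This step's reaction energy is better taken from ωB97M-V/def2-TZVP, which on the same geometries gives -53.1 kcal/mol.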